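The bonds to be made and broken are read by their atom labels off `CC/[C:6]([CH:7]=[CH2:8])=[CH:5]/[CH:9]=[C:3]=O>>CC[C:6]1=[CH:7][CH2:8][C:3](=O)[CH:9]=[CH:5]1`. The step drawn here, read from left to right, is a six-electron ring closure of a dienylketene to a cyclohexa-2,4-dienone. C3-C8 forms and closes the ring, and no bond breaks outright. C3-C9, C5-C6 and C7-C8 each drop to a single bond, and C9-C5 and C6-C7 each rise to a double bond. On the left stands an open-chain ketene: C3 is doubly bonded to the oxygen and to C9, C9 is singly bonded to C5, and C5 is doubly bonded to C6. C6 carries the ethyl group and a vinyl group made of C7 and C8, with C8 as its methylene end. On the right stands a cyclic ketone with a six-membered ring. C3 is its carbonyl carbon, bonded to C8 and C9, and C8 is the methylene carbon of the ring. The energies are electronic, in the gas phase; each reaction energy is taken between the reactant and the product, each at its lowest located minimum; one set of geometries, optimised at B3LYP-D3(BJ)/def2-SVP, serves both levels. At B3LYP-D3(BJ)/def2-SVP this step's reaction energy is -26.2 kcal/mol; at B3LYP-D3(BJ)/def2-TZVP it is -23.6 kcal/mol: the reaction energy shifts by +2.6 kcal/mol. For this class (127 counted steps), the same change of level shifts the reaction energy by +3.3 kcal/mol in the median, by +2.5 kcal/mol to +4.2 kcal/mol in eight of ten; this step, one of those counted, lies inside that span. For a further step in this class, add 3.3 kcal/mol to its reaction energy at B3LYP-D3(BJ)/def2-SVP to estimate the one at B3LYP-D3(BJ)/def2-TZVP, allowing 0.9 kcal/mol, that span's farthest reach from its median; it is the shift's spread that the margin measures: how near either level comes to the true value is another matter. This step by the rule: -26.2 kcal/mol plus 3.3 kcal/mol comes to -22.9 kcal/mol; at B3LYP-D3(BJ)/def2-TZVP the calculation gives -23.6 kcal/mol, a gap of 0.7 kcal/mol, inside the margin.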